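Two bonds are at stake in `CC(C)(C)[S@@:4](=O)[O:5][CH2:6][C:7]#[CH:8]>>CC(C)(C)[S@:4](=O)([CH:8]=[C:7]=[CH2:6])=[O:5]`: C8-S4 forms and C6-O5 breaks. The step drawn here, read from left to right, is a [2,3] rearrangement of a propargyl sulfinate to an allenyl sulfone. The reactant is an ester of a sulfinic acid. Its sulfur, S4, carries a tert-butyl group, one doubly bonded oxygen and the singly bonded oxygen O5, and the drawing gives this sulfur a defined configuration. O5 is joined to the methylene carbon C6, which bears two hydrogens and is attached to C7. C7 is linked by a triple bond to the terminal carbon C8, which bears one hydrogen. At the saddle point, S4, O5, C6, C7 and C8 form a ring of five atoms. In the product, S4 bears the tert-butyl group, two doubly bonded oxygens and C8. O5-S4 and C7-C6 each rise to a double bond, and C8-C7, triple in the reactant, is drawn double. C8, C7 and C6 now make up the allene, with a terminal methylene at C6 and one hydrogen on C8. One level throughout, B3LYP-D3(BJ)/def2-SVP, geometries and harmonic frequencies included; 298.15 K, an ideal gas at 1 atm; in this class one molecule passes through the saddle point; each barrier is taken from the reactant at its lowest located minimum. Three terms lead from the electronic barrier to the free energy of activation: zero-point energy, thermal enthalpy, and minus the temperature times the entropy, each as a change. A correction of +1.6 kcal/mol leads from this step's barrier of 32.4 kcal/mol in electronic energy to 34.0 kcal/mol in free energy. 30 steps of the class are counted: their median correction is +1.6 kcal/mol, and four of five run from 0.0 kcal/mol to +2.3 kcal/mol; this step's correction lies inside that range. Adding 1.6 kcal/mol to the electronic barrier of each of these steps gave the one in free energy to within 1.6 kcal/mol in at least four cases in five: the margin to keep. For this step the sum is 34.0 kcal/mol, the computed barrier 34.0 kcal/mol: a gap of 0.0 kcal/mol, inside the margin.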